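Let us take this case from the drawings alone, and you follow with your finger on the atoms. The first partner is `C/[N+:7]([CH2-:2])=[CH:5]/C#N`. Look at what sits on its reacting carbons. C2 is a bare methylene end that carries the formal negative charge. C5 bears one hydrogen and the cyano group. Between them stands N7, formally positive, with a methyl group on it. The second partner is `C1CC1[CH:9]=[CH2:8]`. Its C8 is an unsubstituted methylene end, and its C9 carries the cyclopropyl ring. So each partner has one plain terminus and one substituted terminus.

What has to happen? The product is `C[N:7]1[CH2:2][C@@H:9](C2CC2)[CH2:8][C@H:5]1C#N`, and you can read the pairing off it. C5-C8 forms, joining the cyano-bearing carbon to the plain alkene end. C2-C9 forms, joining the plain methylene end to the cyclopropyl-bearing carbon. C8-C9 drops to a single bond, and so does C5-N7. In the product these atoms and N7 belong to a five-membered ring, the cyclopropyl ring and the cyano group hang on it untouched, and the formal charges are gone. The saddle point that was located is the exo one.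

Now the open questions. Where on the path does the transition state lie? How high is it? And how far has each of the two new bonds come at the points we visit?

Two conventions before any number. On bonding, the bond orders are of Wiberg's kind, in the IAO basis. On energies, barriers are counted from the complex of the two partners; unless something else is named they are given in electronic energy, in the gas phase, at B3LYP-D3(BJ)/def2-SVP.

Start near the reactant end and look at the two gaps between the partners, C5 to C8 and C2 to C9. There, at 24% of the stretch of the path in which the bonds change the electronic energy at B3LYP-D3(BJ)/def2-SVP in the gas phase is 4.8 kcal/mol above the complex of the two partners, with C5-C8 at 2.60 Å (bond order 0.15), C2-C9 at 2.45 Å (0.19).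

Where is the top? In the calculation, the transition state lies at 37% of the stretch of the path in which the bonds change. How does that rank? Judged by how far the bond changes have come, the transition state is early. The climb to it comes out as a barrier of 5.7 kcal/mol in electronic energy above the complex of the two partners at B3LYP-D3(BJ)/def2-SVP in the gas phase. A single-point energy on the same geometry gives a barrier of 7.4 kcal/mol in electronic energy above the complex of the two partners at ωB97M-V/def2-TZVP//B3LYP-D3(BJ)/def2-SVP in the gas phase.

Is there any resting place along the way, some intermediate with only one bond made? Here the path has a single stage.

Next, ask of each new bond where it reaches its midpoint. For the bond at the cyano-bearing carbon, C5-C8 is half changed at 56% of the stretch of the path in which the bonds change. For the bond at the cyclopropyl-bearing carbon, C2-C9 is half changed at 50% of that stretch.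

Now move past the top and look again at the same two gaps, and at the energy that goes with them. Keep your eye on both lengths and on both bond orders as you read them. On the product side of the saddle point, at 51% of the stretch of the path in which the bonds change the electronic energy at B3LYP-D3(BJ)/def2-SVP in the gas phase is 3.5 kcal/mol above the complex of the two partners, with C5-C8 at 2.32 Å (bond order 0.42), C2-C9 at 2.12 Å (0.52).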